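Question: how high is the barrier for the splitting of `Cn1oc(=O)o1` into `CN=O` and `O=C=O`, and how does the number depend on the level at which it is evaluated?

Answer. The labelled reaction is `C[n:2]1[o:7][c:4](=O)[o:9]1>>C[N:2]=[O:7].O=[C:4]=[O:9]`. As drawn, the starting molecule is a ring of four atoms: N2, O7, C4 and O9. N2 carries a methyl group outside the ring and is bonded to both ring oxygens. C4 carries a carbonyl oxygen outside the ring and is likewise bonded to both O7 and O9. Each ring oxygen thus bridges the nitrogen and the carbonyl carbon.

To reach the two products the ring has to be divided across two opposite edges. N2-O9 breaks, and C4-O7 breaks. The two edges that stay are those that hold each fragment in one piece. N2-O7 rises to a double bond and gives the nitroso compound with its methyl group. C4-O9 rises to a double bond and gives carbon dioxide, whose other oxygen is the former carbonyl oxygen. At the saddle point the reacting atoms form a ring of four atoms.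

The saddle point and the minima on both sides of it were optimised at B3LYP-D3(BJ)/def2-SVP; every other level is a single point on those geometries. Three things are open. How high is the barrier at the geometry's own level? What do the other two levels give for it? What does each level give for the reaction energy?

One convention comes before any energy: unless something else is named, an energy here is an electronic energy at B3LYP-D3(BJ)/def2-SVP in the gas phase, and a barrier is counted from the minimum at the reactant end of the path.

For the barrier, on the geometries optimised at B3LYP-D3(BJ)/def2-SVP, the saddle point's and those of the minima on both sides, the barrier in electronic energy above the minimum at the reactant end of the path in the gas phase comes to 26.3 kcal/mol at B3LYP-D3(BJ)/def2-SVP, 35.1 kcal/mol at M06-2X/def2-TZVP and 32.3 kcal/mol at ωB97M-V/def2-TZVP.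

The reaction energies are taken in the same order of levels. At the geometry's own level the splitting comes with a -32.3 kcal/mol reaction energy in electronic energy between the minima at the two ends of the path at B3LYP-D3(BJ)/def2-SVP in the gas phase. The second level yields a -29.9 kcal/mol reaction energy in electronic energy between the minima at the two ends of the path at M06-2X/def2-TZVP//B3LYP-D3(BJ)/def2-SVP in the gas phase. The third level has a -29.9 kcal/mol reaction energy in electronic energy between the minima at the two ends of the path at ωB97M-V/def2-TZVP//B3LYP-D3(BJ)/def2-SVP in the gas phase.

Now the shifts of the barrier against the geometry's own level. Going from B3LYP-D3(BJ)/def2-SVP to M06-2X/def2-TZVP//B3LYP-D3(BJ)/def2-SVP, in electronic energy in the gas phase, raises the barrier, counted from the minimum at the reactant end of the path, by 8.8 kcal/mol. Going from B3LYP-D3(BJ)/def2-SVP to ωB97M-V/def2-TZVP//B3LYP-D3(BJ)/def2-SVP, in electronic energy in the gas phase, raises the barrier, counted from the minimum at the reactant end of the path, by 6.0 kcal/mol.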